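Which bonds have to be made and broken in `[CH2:1]=[S+:6][O-:5].C[C:4](C)=[CH:7]c1ncco1>>C[C:4]1(C)[O:5][S:6][CH2:1][C@@H:7]1c1ncco1`?

The step drawn here, read from left to right, is a 1,3-dipolar cycloaddition of a sulfine (a thiocarbonyl oxide) to an alkene.

Two bonds have to be made, C1-C7 and O5-C4, and no bond breaks as drawn. C1-S6 drops to a single bond, and C7-C4 drops to a single bond as well. On the left stand two molecules. The sulfine `[CH2:1]=[S+:6][O-:5]` is a chain of three heavy atoms: the methylene carbon C1, double-bonded to S6, and O5, single-bonded to S6. S6 carries a formal positive charge and O5 a formal negative charge. The alkene `C[C:4](C)=[CH:7]c1ncco1` has its double bond between C4 and C7. C4 bears two methyl groups. C7 bears one hydrogen and a five-membered ring of three carbons, one nitrogen and one oxygen, attached through the carbon that lies between the nitrogen and the oxygen. On the right stands one neutral molecule, `C[C:4]1(C)[O:5][S:6][CH2:1][C@@H:7]1c1ncco1`, a five-membered ring with the atom sequence C4, O5, S6, C1, C7. S6 has two single bonds here, one to O5 and one to C1, and the formal charges of the sulfine are gone. C7 is drawn as a stereocentre with one defined configuration.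

Both levels are run on one set of geometries, from B3LYP-D3(BJ)/def2-SVP; reaction energies are differences between the separate, relaxed molecules of the two sides; electronic energies in the gas phase are used throughout.

From B3LYP-D3(BJ)/def2-SVP to ωB97M-V/def2-TZVP this step's reaction energy goes from -42.8 kcal/mol to -36.4 kcal/mol; that is a shift of +6.4 kcal/mol.

Within the class, over 512 counted steps, the median shift is +8.1 kcal/mol and eight of ten fall between +6.5 kcal/mol and +9.6 kcal/mol; this step, one of those counted, lies under that span.

For a further step of this class, add 8.1 kcal/mol to its reaction energy at B3LYP-D3(BJ)/def2-SVP to estimate the one at ωB97M-V/def2-TZVP, allowing 1.6 kcal/mol, that span's farthest reach from its median; that margin is on the change of level alone.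

Applied to this step, the rule turns -42.8 kcal/mol into -34.7 kcal/mol (plus 8.1 kcal/mol); at ωB97M-V/def2-TZVP the calculation gives -36.4 kcal/mol; 1.7 kcal/mol apart, outside the margin.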